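Start with the ring of atoms in which the bonds change. Follow it round in `c1cncc(/[CH:9]=[CH:3]/[CH2:1][O:7][CH:4]=[CH2:8])c1`: C9, C3, C1, O7, C4, C8. These atoms form a chain in the reactant, an allyl part C9, C3, C1 that hangs on O7, and a vinyl part C4, C8 on the other side of the oxygen. C9 also carries the pyridine ring, which takes no part in the bond changes.

What has to happen to reach `c1cncc([C@H:9]([CH2:8][CH:4]=[O:7])[CH:3]=[CH2:1])c1`? C8-C9 forms, and O7-C1 breaks. The rest is a shift of double bonds along the chain. C4-O7 rises to a double bond, and that gives the aldehyde group. C1-C3 rises to a double bond, and that gives the terminal vinyl group. C8-C4 drops to a single bond, and C3-C9 drops to a single bond. C9 ends with four different neighbours, so a stereocentre is made there.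

And what shape does the saddle point have? There the reacting atoms form a ring of six atoms, in a chair.

Now you need an energy, and an energy needs a convention. Here it is: the level is B3LYP-D3(BJ)/def2-SVP in the gas phase and the energies are given in electronic energy, unless something else is named; a barrier is counted from the reactant at its lowest located minimum. The saddle point and the minima on both sides were optimised at that level, and each other level is a single point on those structures.

Two questions are open. How high is the barrier at each level? And how much does the number differ from that of the geometry's own level?

The barriers come as one set: keeping the structures of the saddle point and of the minima on both sides as B3LYP-D3(BJ)/def2-SVP gave them, the barrier in electronic energy above the reactant at its lowest located minimum in the gas phase is 28.9 kcal/mol at B3LYP-D3(BJ)/def2-SVP, 26.6 kcal/mol at B3LYP-D3(BJ)/6-31G(d), 34.1 kcal/mol at ωB97M-V/def2-TZVP, 33.0 kcal/mol at ωB97X-D/6-311+G(d,p) and 36.1 kcal/mol at ωB97X-D/def2-SVP.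

What about the energy of the reaction as a whole? At the geometry's own level you find a -10.6 kcal/mol reaction energy in electronic energy between the separate, relaxed molecules of the two sides at B3LYP-D3(BJ)/def2-SVP in the gas phase. The other basis set with that functional gives a -11.6 kcal/mol reaction energy in electronic energy between the separate, relaxed molecules of the two sides at B3LYP-D3(BJ)/6-31G(d)//B3LYP-D3(BJ)/def2-SVP in the gas phase. Next comes a -13.2 kcal/mol reaction energy in electronic energy between the separate, relaxed molecules of the two sides at ωB97M-V/def2-TZVP//B3LYP-D3(BJ)/def2-SVP in the gas phase. The last two levels yield a -14.8 kcal/mol reaction energy in electronic energy between the separate, relaxed molecules of the two sides at ωB97X-D/6-311+G(d,p)//B3LYP-D3(BJ)/def2-SVP in the gas phase and a -13.3 kcal/mol reaction energy in electronic energy between the separate, relaxed molecules of the two sides at ωB97X-D/def2-SVP//B3LYP-D3(BJ)/def2-SVP in the gas phase.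

Now the shifts of the barrier, in the same order of levels. Going from B3LYP-D3(BJ)/def2-SVP to B3LYP-D3(BJ)/6-31G(d)//B3LYP-D3(BJ)/def2-SVP, in electronic energy in the gas phase, lowers the barrier, counted from the reactant at its lowest located minimum, by 2.3 kcal/mol. Going from B3LYP-D3(BJ)/def2-SVP to ωB97M-V/def2-TZVP//B3LYP-D3(BJ)/def2-SVP, in electronic energy in the gas phase, raises the barrier, counted from the reactant at its lowest located minimum, by 5.1 kcal/mol. Going from B3LYP-D3(BJ)/def2-SVP to ωB97X-D/6-311+G(d,p)//B3LYP-D3(BJ)/def2-SVP, in electronic energy in the gas phase, raises the barrier, counted from the reactant at its lowest located minimum, by 4.1 kcal/mol. Going from B3LYP-D3(BJ)/def2-SVP to ωB97X-D/def2-SVP//B3LYP-D3(BJ)/def2-SVP, in electronic energy in the gas phase, raises the barrier, counted from the reactant at its lowest located minimum, by 7.2 kcal/mol.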